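In `c1coc([C:4]([CH:2]=[CH2:8])=[O:5])c1.C1C[CH:7]=[CH:3]O1>>c1coc([C:4]2=[CH:2][CH2:8][C@H:7]3CCO[C@H:3]3[O:5]2)c1` two bonds have to be made, C8-C7 and O5-C3, and none has to be broken outright. On the left stands a ketone with a furan ring on one side of the carbonyl and a vinyl group on the other. The chain O5, C4, C2, C8 is the four-atom unit here: a carbon-oxygen double bond, a single bond, then a carbon-carbon double bond. Its two ends are O5 and C8. The other molecule is dihydrofuran, a five-membered ring whose only double bond is C7-C3. C3 carries the ring oxygen and C7 carries a ring methylene.

Read the product and the pairing is plain: O5 ends up on C3, the carbon with the ring oxygen, and C8 ends up on C7. Now count the double bonds. C4-O5 drops to a single bond, C8-C2 drops to a single bond, and C7-C3 drops to a single bond. C2-C4 rises to a double bond, which leaves a new alkene inside the new ring, with the furan still on C4. Walk round that new ring and it has six atoms: O5, C4, C2, C8, C7, C3. It shares the C7-C3 edge with the old five-membered ring, and C3 now holds two oxygens, O5 and the old ring oxygen.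

All of this is one step, with one saddle point between the starting molecules and the product. At the saddle point the reacting atoms form a ring of six atoms, and the shape is exo. The question left is how high that saddle point stands.

No structure was relaxed in a solvent: each number there rests on single points at the gas-phase geometries and is set against the gas phase; energies are electronic, at B3LYP-D3(BJ)/def2-SVP, the barrier counted from the complex of the two partners; 0.5 kcal/mol or less counts as about the same. The structure at the top of this step is the saddle point on the way to the new bonds C8-C7 and O5-C3. The calculation gives a barrier of 20.3 kcal/mol in the gas phase. In the conductor-like model acetonitrile lowers the barrier by 2.2 kcal/mol and toluene lowers it by 1.1 kcal/mol. The furan ring on C4 carries through the step unchanged as drawn. In SMD acetonitrile lowers the barrier by 2.8 kcal/mol and toluene lowers it by 1.6 kcal/mol. Between the conductor-like model and SMD the barrier differs most for acetonitrile: by 0.6 kcal/mol, SMD's being the lower. C3 and C7 are the two stereocentres of the product as drawn. The charges are IAO charges. The labelled atoms are the vinyl carbons C2 and C8, the carbonyl carbon C4, the carbonyl oxygen O5 and the ring alkene carbons C3 and C7, and at them C8-C7 and O5-C3 form, C2-C4 rises to a double bond, and C8-C2, C4-O5 and C7-C3 each drops to a single bond. Signs aside, the labelled atoms bear about as much charge at the transition state as at the reactant end of the path. In every 100 steps computed alike whose labelled atoms bear about as much charge, signs aside, at the transition state, acetonitrile in the conductor-like model lowers the barrier in 51, raises it in 16 and leaves it about the same in 33: this step belongs to the 51 with the lower barrier; in SMD acetonitrile lowers this step's barrier.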